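Which bonds have to be made and broken in `C[Si](C)(C)C/[N:8]=[C:5](\C)[O:9][C:6](C)=O>>C[Si](C)(C)C[N:8]([C:6](C)=O)[C:5](C)=[O:9]`?

The step drawn here, read from left to right, is a Mumm rearrangement.

N8-C6 is the new bond on the product side, and O9-C6 is the bond that is gone from it. Start with the reactant, `C[C:6](=O)[O:9]/[C:5](C)=[N:8]/C[Si](C)(C)C`, an open chain with no ring drawn in it. Its carbon C5 bears a methyl group, a double bond to N8 and a single bond to O9. N8 carries one substituent besides C5: a methylene group, whose carbon is bonded to a silicon atom with three methyl groups on it. O9 links C5 to C6, and C6 is an acetyl carbon, with a methyl group and a doubly bonded oxygen that has no label.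

C6 passes from O9 to N8. C5-O9 rises to a double bond, and C5-N8 drops to a single bond.

The product, `C[C:6](=O)[N:8](C[Si](C)(C)C)[C:5](C)=[O:9]`, is an imide. N8 is bonded to three carbons, namely C5, C6 and the methylene carbon, and it bears no double bond. C5 and C6 are both carbonyl carbons now, and both stand on that one nitrogen.

Only the level of the energy changes: the geometries are those of B3LYP-D3(BJ)/def2-SVP; a reaction energy is the difference between the reactant and the product, each at its lowest located minimum; electronic energies in the gas phase are used throughout. The reaction energy of this step is -13.6 kcal/mol at B3LYP/def2-SVP, -16.1 kcal/mol at B3LYP-D3(BJ)/def2-SVP: a shift of -2.5 kcal/mol. In this class, with 147 steps counted, shifts run from -3.3 kcal/mol to -1.1 kcal/mol in eight cases of ten, with a median of -2.5 kcal/mol; this step is among those counted and lies inside that span. With a further step of this class in hand, take 2.5 kcal/mol off its reaction energy at B3LYP/def2-SVP to estimate the one at B3LYP-D3(BJ)/def2-SVP, usually to within 1.4 kcal/mol, as far as that span reaches from the median; what the margin covers is the shift's spread among the counted steps, not the error of either level. Worked on this step, -13.6 kcal/mol less 2.5 kcal/mol makes -16.1 kcal/mol: the value at B3LYP-D3(BJ)/def2-SVP, to the tenth.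

How often such an estimate holds was counted on some computed cases of the class; for further cases it may hold less often.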